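The forecaster could see the drawn structures and which bonds change; it could see no energy, length or bond order from the calculation. Notes on the same footing, so the step as drawn comes next: `C[S@@:5](=[N:7]C(=O)CC#N)[C:6](C)(C)[CH3:2]>>C[S:5][NH:7]C(=O)CC#N.C[C:6](C)=[CH2:2]`.

The step drawn here, read from left to right, is a syn elimination of a sulfilimine over five centres, the nitrogen taking the beta hydrogen, giving an alkene and a sulfenamide.

Start with the left side. S5 carries a methyl group, N7 and the tertiary carbon C6. C6 carries three methyl groups, and C2 is one of them, with H2 on it. N7 carries an acyl group, whose carbonyl carbon is joined to a methylene that ends in the cyano group. On the right side the former H2 sits on N7, and the sulfur keeps N7 and its methyl group. C6 and C2 leave as part of the alkene. Reading the two sides against each other: H2-C2 breaks, C6-S5 breaks, H2-N7 forms, C2-C6 rises to a double bond, and S5-N7 drops to a single bond. So there are three things to ask: how high the climb is, how long the changing bonds are at the top, and how far each has come there.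

From these structures the forecaster reasoned that N7 would act as an internal base on H2. It reasoned that the tertiary C6 would give a well stabilised alkene. The forecaster expected the acyl group to make N7 less basic and to raise the barrier somewhat. It thought that the sulfur-nitrogen bond would be weaker than a matching sulfur-oxygen bond, and it expected a barrier below that of the oxygen analogue. For the geometry, the forecaster pictured C6-S5 stretched and on its way to rupture. It expected H2 to sit between C2 and N7, with the new H2-N7 bond taking shape. The forecaster reasoned that both bond changes would be at a like stage, so the transition state should be central.

Now the calculation. The level is ωB97M-V/def2-TZVP//B3LYP-D3(BJ)/def2-SVP in the gas phase, the energies are given in electronic energy with zero-point energy and a barrier is counted from the reactant at its lowest located minimum, unless something else is named. For the step as a whole it has a reaction energy of 1.5 kcal/mol in electronic energy with zero-point energy between the separate, relaxed molecules of the two sides at ωB97M-V/def2-TZVP//B3LYP-D3(BJ)/def2-SVP in the gas phase. The climb itself comes out as a barrier that comes to 28.7 kcal/mol in electronic energy with zero-point energy above the reactant at its lowest located minimum at ωB97M-V/def2-TZVP//B3LYP-D3(BJ)/def2-SVP in the gas phase. The blind forecast of 28.0 kcal/mol for the barrier in electronic energy with zero-point energy above the reactant at its lowest located minimum at ωB97M-V/def2-TZVP//B3LYP-D3(BJ)/def2-SVP in the gas phase turned out 0.7 kcal/mol too low, which counts as a hit.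

On to the geometry. The path starts out with a C6-S5 distance of 1.88 Å at the reactant end of the path and an H2-C2 distance of 1.10 Å. For the sulfur-carbon bond, the optimised structure has a C6-S5 distance of 2.56 Å at the transition state. The forecast of 2.35 Å for C6-S5 turned out 0.21 Å too short.

The carbon giving up the hydrogen comes with an H2-C2 distance of 1.24 Å, and the nitrogen side of the same structure has an H2-N7 distance of 1.48 Å. The forecast of 1.30 Å for H2-N7 turned out 0.18 Å too short. The path then arrives at an H2-N7 distance of 1.02 Å at the product end of the path.

Next, the electrons. Charges are IAO charges and bond orders are Wiberg bond orders in the IAO basis, at B3LYP-D3(BJ)/def2-SVP. On sulfur the path goes from S5 with a charge of 0.84 e at the reactant end of the path to S5 with a charge of 0.45 e at the transition state. On nitrogen the same two points give N7 with a charge of -0.68 e at the reactant end of the path and N7 with a charge of -0.55 e at the transition state. The carbon leaving sulfur goes from C6 with a charge of -0.01 e at the reactant end of the path to C6 with a charge of 0.14 e at the transition state.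

How far have the bonds come? The computed structure has a bond order of 0.34 for C6-S5, a bond order of 0.58 for H2-C2 and a bond order of 0.31 for H2-N7. The carbon-carbon bond of the coming alkene has a bond order of 1.30 for C2-C6. Counted as progress, C6-S5 stands at 61% of its change in bond order, while H2-C2 stands at 39% of its change in bond order. For the bond to nitrogen, H2-N7 stands at 35% of its change in bond order. Comparing the bond to sulfur with the two bonds to H2, C6-S5 is further along than H2-N7 at the transition state, and at the transition state, H2-C2 is less advanced than C6-S5. The C6-S5 cleavage and the hydrogen transfer are thus further apart than in the forecaster's guess of a like stage. Over the whole path, along the path H2-C2 and H2-N7 change together, and the path has a single stage. Across all of them, the three forming and breaking bonds have made 45% of their change in bond order on average at the transition state.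

That leaves the position of the transition state. The blind forecast that the transition state would be central holds: the transition state is central.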